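Let us put the step on the board: `O=[S@:5]1[CH2:8][C:3](C2CCC2)=[CH:9][CH2:7][O:1]1>>O=[S:5]=[O:1].C1CC([C:3](=[CH2:8])[CH:9]=[CH2:7])C1`.

The forecaster thought of a ring that should come open at two sigma bonds at once. The step drawn here, read from left to right, is a retro-hetero-Diels-Alder loss of sulfur dioxide from a sultine to a diene. We can read the rest off the drawing. The ring has six atoms, in the order S5, C8, C3, C9, C7 and O1. S5 carries a second oxygen outside the ring, C3 carries the cyclobutyl group, and C3 and C9 share the ring double bond. Read from left to right, C8-S5 and C7-O1 break. C3-C9 drops to a single bond, C8-C3 rises to a double bond, and C9-C7 rises to a double bond. O1-S5 rises to a double bond as well, and the products are `O=S=O` and the diene `C=CC(=C)C1CCC1`.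

The forecaster reasoned that the two breaking bonds would be very different. It thought the carbon-sulfur bond would be longer and weaker than the carbon-oxygen bond. The forecaster argued that the sulfur atom could readily accept extra electron density as its second double bond to oxygen developed. The forecaster expected C8-S5 to stretch further in absolute terms than C7-O1. Both bonds should be roughly midway to rupture relative to their starting lengths. The forecaster concluded that the transition state would be central, since both bonds would be roughly midway and the diene only partly planarized. The forecaster reasoned that the release of a very stable small molecule should keep the barrier moderate for a thermal fragmentation.

Now we turn to the calculation and take the geometry first. The reacting atoms form a ring of six atoms at the saddle point, and the shape is endo. This saddle point carries a single imaginary frequency of 357i cm-1.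

How long are the two breaking bonds there? We start with the carbon-sulfur bond. The ring begins with a C8-S5 distance of 1.85 Å at the reactant end of the path. Along the path we then meet a C8-S5 distance of 2.20 Å at the transition state. The forecast of 2.45 Å for C8-S5 was 0.25 Å too long.

The carbon-oxygen bond is the next one on our board. Its starting point is a C7-O1 distance of 1.43 Å at the reactant end of the path, and the saddle point holds a C7-O1 distance of 2.00 Å at the transition state. The forecast of 2.05 Å for C7-O1 was 0.05 Å too long, which counts as a hit. C8-S5 remains the longer bond, but it has lengthened less than C7-O1, so the guess that it would stretch further does not hold.

Distances are one measure, and the electrons give us another. The charges are IAO charges and the bond orders are of Wiberg's kind, in the IAO basis, at B3LYP-D3(BJ)/def2-SVP. The two breaking bonds stand at a bond order of 0.46 for C8-S5 at the transition state and a bond order of 0.37 for C7-O1. Around the carbon part of the ring we write down a bond order of 1.32 for C8-C3, a bond order of 1.45 for C9-C7 and a bond order of 1.40 for C3-C9. The remaining ring bond to sulfur shows a bond order of 1.11 for O1-S5.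

Let us add the charges on the two atoms of that bond. O1 carries a charge of -0.56 e on O1 at the reactant end of the path, and then a charge of -0.70 e on O1 at the transition state. S5 carries a charge of 1.25 e on S5 at the reactant end of the path, and then a charge of 1.28 e on S5 at the transition state.

How far along the path does all this place the saddle point? C8-S5 has covered 51% of the way to its product bond order, and C7-O1 has covered 62% of the way to its product bond order. On average the two breaking bonds stand at 56% of their change in bond order. On the look of the transition state, the blind forecast that the transition state would be central holds: the saddle point is central.

That leaves the energy of the step, and we write the convention on the board. What follows is electronic energy with zero-point energy at ωB97M-V/def2-TZVP on geometries from B3LYP-D3(BJ)/def2-SVP in the gas phase wherever nothing else is named, with each barrier counted from the minimum at the reactant end of the path. Between the ring and its two fragments the calculation places a reaction energy of 4.3 kcal/mol in electronic energy with zero-point energy between the minima at the two ends of the path at ωB97M-V/def2-TZVP//B3LYP-D3(BJ)/def2-SVP in the gas phase. And how high is the climb? For the climb itself we have a 21.4 kcal/mol barrier in electronic energy with zero-point energy above the minimum at the reactant end of the path at ωB97M-V/def2-TZVP//B3LYP-D3(BJ)/def2-SVP in the gas phase. The blind forecast of 27.0 kcal/mol for the barrier in electronic energy with zero-point energy above the minimum at the reactant end of the path at ωB97M-V/def2-TZVP//B3LYP-D3(BJ)/def2-SVP in the gas phase was 5.6 kcal/mol too high.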